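How high is the barrier for this step? That is a fair first question, but let us begin with the drawing and work towards the energy from there.

`[Pd+:4]<-1<-2([c:2]3c(cc4CCN(c4c3)C(=O)Nc3cccnc3)CCC)(<-[CH:1](=[CH2:5]2)C#N)<-[P:3](C(C)C)(C(C)C)CC[P:6]1(C(C)C)C(C)C>>[Pd+:4]<-1<-2(<-[P:3](C(C)C)(CC[P:6]2(C(C)C)C(C)C)C(C)C)[C@@H:1](C#N)[CH2:5][c:2]21c(CCC)cc1CCN(c1c2)C(Nc1cnccc1)=O`

Both energies and geometries stem from a neural network potential, OrbMol v2. Now read what sits on the metal. Pd4 is bonded to the aromatic carbon C2, it holds the alkene through C1 and C5, and it carries the phosphorus atoms P3 and P6. At the start Pd4 carries bis(diisopropylphosphino)ethane. That ligand closes a five-membered ring through Pd4, P3, P6 and the two carbons between them. C1 bears the cyano group, while C5 is the alkene's terminal methylene carbon. The aromatic ring has a propyl group on the carbon next to C2 and is fused to a five-membered ring, whose nitrogen carries a urea leading to a pyridine ring. The complex bears one positive charge in all, and no counterion was included.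

The drawing shows an insertion of an alkene into a bond between cationic palladium and an aryl carbon. Which atoms move? In the drawing C2-C5 forms while Pd4-C5 breaks, Pd4-C2 loosens and C1-C5 drops from a double to a single bond. At the end, C1 is bonded to Pd4, and C5 links C1 to the aromatic ring. C2 stays on Pd4 at the end in a looser hold, drawn as an arrow.

The drawing leaves two questions open. Does the alkene have to turn before it reacts? The alkene starts near the plane of the other ligands, so no turn from an upright form is in the barrier. Which groups stand opposite each other on the metal? At the start C2 stands across Pd4 from P3, at the end C1 from P6, and no rearranged form was calculated.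

Now take the shape at the three points, beginning with the forming bond. At the start C2-C5 is 2.64 Å, at the saddle point 2.09 Å, at the end 1.52 Å. Pd4-C2 moves from 2.07 Å at the start to 2.14 Å at the transition state. Pd4-C5 moves from 2.32 Å through 2.28 Å at the saddle to 2.78 Å. C1-C5 stands at 1.43 Å in the transition structure, against 1.36 Å at the start and 1.53 Å at the end. Pd4-C1 runs from 2.15 Å at the saddle point to 2.09 Å at the end. On the phosphorus side, the two contacts read as follows. Pd4-P3 is 2.39 Å at the start, 2.32 Å at the saddle and 2.24 Å at the end. At the saddle point Pd4-P6 comes to 2.32 Å; it is 2.30 Å at the start and 2.39 Å at the end.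

OrbMol v2 aims to copy ωB97M-V/def2-TZVPD, and a small network taught at that level on like steps corrected the electronic energies. That brings us back to your question.

Counting starts at the starting form, in gas-phase electronic energy. The step takes a climb of 3.7 kcal/mol to the saddle point. The barrier comes from a single starting conformer. The second minimum sits 27.3 kcal/mol below the first. Just this one step of the cycle was calculated.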